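Which bonds have to be made and broken in `CC(C)/[C:4](=[CH:8]/[CH-:10][N+:5](C)=[CH2:1])[CH3:6]>>CC(C)[C:4](/[CH:8]=[CH:10]\[N:5](C)[CH3:1])=[CH2:6]`?

As drawn, from left to right, this step is a [1,6] shift of hydrogen from a methyl group, cis to the dipole on the far carbon of the vinyl group, to the methylene end of a vinyl azomethine ylide, giving an N-methyl-1-aminodiene.

H6-C1 is the bond to make and H6-C6 the bond to break: H6 passes from C6 to C1. C6 holds three hydrogens on the left and two on the right, while C1 holds two on the left and three on the right.

What is the molecule on the left? It is an open-chain ylide with formal charges on two atoms: N5 bears the positive charge and C10 the negative one. N5 carries a methyl group and is double-bonded to the methylene carbon C1. C10 is joined to C8, and C8 is double-bonded to C4. C4 carries the isopropyl group and the methyl carbon C6.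

What stands on the right? It is a neutral aminodiene. C1 is a methyl group on N5, which carries two methyl groups and C10. C6 is a methylene end, and the diene runs through C6, C4, C8 and C10.

And along the chain? C6-C4 rises to a double bond, and C8-C10 rises to a double bond, drawn with C4 and N5 cis. C4-C8 drops to a single bond, and N5-C1 drops to a single bond.

Reaction energies are differences between the reactant and the product, each at its lowest located minimum; one set of geometries, optimised at B3LYP-D3(BJ)/def2-SVP, serves both levels; the energies are electronic, in the gas phase. The reaction energy of this step is -20.5 kcal/mol at B3LYP-D3(BJ)/def2-SVP, -26.0 kcal/mol at ωB97M-V/def2-TZVP: a shift of -5.5 kcal/mol. For this class (127 counted steps), the shift has a median of -4.5 kcal/mol, eight of ten from -5.7 kcal/mol to -3.3 kcal/mol; not among those counted, this step lies inside that span. With a further step of this class in hand, the reaction energy at ωB97M-V/def2-TZVP is estimated as the one at B3LYP-D3(BJ)/def2-SVP less 4.5 kcal/mol; 1.2 kcal/mol is the margin (how far that span reaches from its median); the margin is on the shift between the two levels alone, not on how accurate either level is. This step by the rule: -20.5 kcal/mol less 4.5 kcal/mol comes to -25.0 kcal/mol, where ωB97M-V/def2-TZVP gives -26.0 kcal/mol; the difference, 1.0 kcal/mol, is inside the margin; without the median shift the two values lie 5.5 kcal/mol apart.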